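I read the drawing: `CO[C@:8]12[CH:5]=[CH:3][C@H:4]([O:9][C:6]1=O)[CH:1]=[C:7]2C(F)(F)F>>CO[c:8]1[cH:5][cH:3][cH:4][cH:1][c:7]1C(F)(F)F.O=[C:6]=[O:9]`. The methoxy group sits on C8. The trifluoromethyl group sits on C7, right next to C8. C8 also holds the carbonyl carbon C6. O9 links C6 to C4, and C4 carries one hydrogen between C3 and C1. C5 and C3 share a double bond, and so do C7 and C1. I name what must go. Two bonds break: C8-C6 and C4-O9. C6 and O9 leave as `O=C=O`, and the carbons that stay make up `COc1ccccc1C(F)(F)F`.

As drawn, from left to right, this step is a retro-Diels-Alder loss of carbon dioxide from the bicyclic adduct of a 2-pyrone and an alkyne.

Now the expectations, from the structures alone. The forecaster reasoned that the stable products should pull the transition state forward. The forecaster argued that both bonds must stretch substantially before the new ring pays anything back. It judged that the second argument should win, and it expected a central transition state. On the sequence, the forecaster thought a carbon-oxygen bond in a lactone would be the weaker bond. Stretching C4-O9 should leave a ring with cationic character, and the forecaster mistakenly thought the methoxy group on C8 should stabilize that charge; C8 is saturated while it still holds C6, so the group is not conjugated with that cation. Breaking C8-C6 would leave poor acyl anion character on C6, the forecaster reasoned. The forecaster therefore expected C4-O9 to change before C8-C6. The forecaster pictured all of this in one stage, through a single transition state with no intermediate. From the same mistaken premise, the forecaster reasoned that the methoxy group would lower the cost of that polarized transition state, and it settled on a figure for the barrier.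

I fix the bookkeeping before I walk the path. Bond orders are Wiberg bond orders in the IAO basis. Barriers are counted from the minimum at the reactant end of the path; unless something else is named they are given in electronic energy, in the gas phase, at B3LYP-D3(BJ)/def2-SVP.

I watch C8-C6 and C4-O9 from here on. At 24% of the stretch of the path in which the bonds change the electronic energy at B3LYP-D3(BJ)/def2-SVP in the gas phase is 11.4 kcal/mol above the minimum at the reactant end of the path, with C8-C6 at 1.74 Å (bond order 0.67), C4-O9 at 1.76 Å (0.63).

Where does the transition state lie? The transition state lies at 33% of the stretch of the path in which the bonds change. The blind forecast that the transition state would be central does not hold: judged by how far the bond changes have come at the transition state, 39% on average (under 40% early, over 60% late), the transition state is early; the per cent of the stretch says where it lies on the way, which is another measure.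

How high is that saddle point? The calculation gives a barrier in electronic energy above the minimum at the reactant end of the path at ωB97M-V/def2-TZVP//B3LYP-D3(BJ)/def2-SVP in the gas phase that comes to 17.9 kcal/mol. Beside it stands a barrier in electronic energy above the minimum at the reactant end of the path at B3LYP-D3(BJ)/def2-SVP in the gas phase that comes to 12.8 kcal/mol. The blind forecast of 27.0 kcal/mol for the barrier in electronic energy above the minimum at the reactant end of the path at B3LYP-D3(BJ)/def2-SVP in the gas phase lies 14.2 kcal/mol over the calculated value.

Does the path break into stages? The blind forecast that the path would run in one stage holds: along the path the bonds change in one stage.

Do C8-C6 and C4-O9 change one after the other? The forecast that C4-O9 would change before C8-C6 along the path stays open: the calculation does not settle it.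

I check C8-C6 and C4-O9 once more. At 96% of the stretch of the path in which the bonds change the electronic energy at B3LYP-D3(BJ)/def2-SVP in the gas phase is 28.1 kcal/mol below the minimum at the reactant end of the path, with C8-C6 at 2.38 Å (bond order 0.07), C4-O9 at 2.28 Å (0.03).

At 96% of that stretch the path is not yet at its end: the energy there lies 33.0 kcal/mol above the minimum at the product end of the path. The step has a -61.1 kcal/mol reaction energy in electronic energy between the minima at the two ends of the path at B3LYP-D3(BJ)/def2-SVP in the gas phase.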